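Bonds to account for in `C/[N:9]=[N+:2](\C)[N-:4]C(=O)C(F)(F)F.C/[CH:6]=[CH:8]/[N+](=O)[O-]>>C[N:9]1[N:2](C)[N:4](C(=O)C(F)(F)F)[C@@H:8]([N+](=O)[O-])[C@@H:6]1C`: N9-C6 and N4-C8 are the two new bonds, N9-N2 drops to a single bond, C6-C8 drops to a single bond, and no bond breaks. As drawn, from left to right, this step is a 1,3-dipolar cycloaddition of an azimine to an alkene.

First partner, the azimine `C/[N:9]=[N+:2](\C)[N-:4]C(=O)C(F)(F)F`: a chain of three nitrogens, N9, N2 and N4. N9 carries a methyl group and is double-bonded to N2. N2 stands in the middle, carries the second methyl group and has the formal plus charge. N4 has the formal minus charge and carries a trifluoroacetyl group, attached through its carbonyl carbon, with the three fluorines on the neighbouring carbon.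

The other partner, the alkene `C/[CH:6]=[CH:8]/[N+](=O)[O-]`, has C6 and C8 joined by the double bond, with one hydrogen on each. C6 carries a methyl group, C8 carries a nitro group through its nitrogen, and the two groups are trans across the double bond as drawn.

Pairing by label: N9, the methyl-bearing end of the chain, goes with C6, the methyl-bearing carbon. N4, the end with the trifluoroacetyl group, goes with C8, the nitro-bearing carbon. N2 gets no new partner and stays bonded to both chain ends.

New in `C[C@H:6]1[C@H:8]([N+](=O)[O-])[N:4](C(=O)C(F)(F)F)[N:2](C)[N:9]1C` is a five-membered ring of N9, N2, N4, C8 and C6, three nitrogens in a row and two carbons. N9 and N2 each bear a methyl group, N4 the trifluoroacetyl group, C8 the nitro group and a hydrogen, C6 a methyl group and a hydrogen. The formal charges on N2 and N4 are gone, the nitro group keeps its own, and both ring carbons are drawn as stereocentres.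

Electronic energies in the gas phase, barriers from the separated molecules; both levels on geometries from B3LYP-D3(BJ)/def2-SVP. The transition state computed for this step is the exo one. From B3LYP-D3(BJ)/def2-SVP to ωB97M-V/def2-TZVP this step's barrier goes from 9.0 kcal/mol to 18.2 kcal/mol: by +9.2 kcal/mol. Of its class 154 steps are computed alike: for them that move has a median of +7.6 kcal/mol, and eight of ten lie between +5.4 kcal/mol and +9.5 kcal/mol: this step lies inside that span. In eight of ten or more of these steps the class's median, added to the barrier at B3LYP-D3(BJ)/def2-SVP, gave the barrier at ωB97M-V/def2-TZVP to within 2.2 kcal/mol: on a next step of the class computed alike allow for that much. For this step the sum is 16.6 kcal/mol and the barrier at ωB97M-V/def2-TZVP 18.2 kcal/mol: 1.6 kcal/mol apart, within the allowance.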